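`C[C:3](=[CH2:8])[C-:9](c1ccccc1)[N+:4](C)=[CH2:2]`

A: One position varies in this series: the group on C9. Eleven groups are tried there: propyl, isobutyl, cyclopropyl, phenyl, 2-fluorophenyl, 3-chlorophenyl, 3-pyridyl, 4-nitrophenyl, pentafluorophenyl, cyano and trimethylsilyl.

B: What reaction do they all share? Draw me one.

A: Take the phenyl member: `C[C:3](=[CH2:8])[C-:9](c1ccccc1)[N+:4](C)=[CH2:2]>>C[C:3]1=[C:9](c2ccccc2)[N:4](C)[CH2:2][CH2:8]1`.

B: Which bonds change as drawn?

A: C2 is the methylene end on N4, and C8 is the methylene end on C3. C2-C8 forms. N4-C2 drops to a single bond, C3-C8 drops to a single bond, and C9-C3 rises to a double bond. The reactant is drawn with a minus sign on C9 and a plus sign on N4, and the product is drawn with neither.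

B: And the ring?

A: The product as drawn holds a five-membered ring of four carbons and one nitrogen.

B: Where does the varied group stand relative to all this?

A: It hangs on C9, which is joined to N4 and C3, and those two carry C2 and C8. The group stays outside the new ring.

B: How do the groups sort as drawn?

A: Three bind C9 through a saturated carbon: propyl, isobutyl and cyclopropyl. Six bind it through a carbon of a six-membered ring: phenyl, 2-fluorophenyl, 3-chlorophenyl, 3-pyridyl, 4-nitrophenyl and pentafluorophenyl. The cyano group binds through its triple-bonded carbon, as in `C=C(C)[C-](C#N)[N+](=C)C`, and trimethylsilyl binds through silicon, as in `C=C(C)[C-]([N+](=C)C)[Si](C)(C)C`.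

B: What separates the six?

A: Phenyl carries only hydrogens on its ring. In 2-fluorophenyl the fluorine stands on the ring carbon next to the one bonded to C9. In 3-chlorophenyl one ring atom lies between that carbon and the one bearing chlorine, and 3-pyridyl has its ring nitrogen in that same place. The nitro group of 4-nitrophenyl stands opposite the bond to C9, and pentafluorophenyl has fluorine on all five remaining ring carbons.

B: How high is the climb for each group?

A: To fix the terms, the level is ωB97M-V/def2-TZVP//B3LYP-D3(BJ)/def2-SVP in the gas phase, the energies are given in electronic energy and a barrier is counted from the reactant at its lowest located minimum, unless something else is named. Start with the two halogen rings: the barrier in electronic energy above the reactant at its lowest located minimum at ωB97M-V/def2-TZVP//B3LYP-D3(BJ)/def2-SVP in the gas phase for the 3-chlorophenyl member, 9.9 kcal/mol, and that for the 2-fluorophenyl member, 8.9 kcal/mol, are about the same.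

B: Now pentafluorophenyl beside cyano.

A: Here the barrier in electronic energy above the reactant at its lowest located minimum at ωB97M-V/def2-TZVP//B3LYP-D3(BJ)/def2-SVP in the gas phase for the pentafluorophenyl member, 9.7 kcal/mol, is lower than that for the cyano member, 12.4 kcal/mol.

B: A saturated chain beside the plain ring?

A: In that pair, the barrier in electronic energy above the reactant at its lowest located minimum at ωB97M-V/def2-TZVP//B3LYP-D3(BJ)/def2-SVP in the gas phase for the isobutyl member, 8.3 kcal/mol, is lower than that for the phenyl member, 9.5 kcal/mol.

B: Cyclopropyl and 4-nitrophenyl?

A: For these two, the barrier in electronic energy above the reactant at its lowest located minimum at ωB97M-V/def2-TZVP//B3LYP-D3(BJ)/def2-SVP in the gas phase for the 4-nitrophenyl member, 11.4 kcal/mol, is higher than that for the cyclopropyl member, 8.3 kcal/mol.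

B: And 3-pyridyl with the silicon group?

A: In the calculation, the barrier in electronic energy above the reactant at its lowest located minimum at ωB97M-V/def2-TZVP//B3LYP-D3(BJ)/def2-SVP in the gas phase for the 3-pyridyl member, 10.2 kcal/mol, and that for the trimethylsilyl member, 10.4 kcal/mol, are about the same.

B: Propyl remains.

A: Its climb comes out as a barrier for the propyl member of 8.2 kcal/mol in electronic energy above the reactant at its lowest located minimum at ωB97M-V/def2-TZVP//B3LYP-D3(BJ)/def2-SVP in the gas phase. The series spans a range of 4.2 kcal/mol between the lowest and the highest value of the barrier in electronic energy above the reactant at its lowest located minimum at ωB97M-V/def2-TZVP//B3LYP-D3(BJ)/def2-SVP in the gas phase in the series.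

B: Now the transition states themselves.

A: One more term to fix: by bond order is meant the Wiberg bond order in the IAO basis, by charge the IAO charge, at B3LYP-D3(BJ)/def2-SVP.

B: Where do they stand on the path?

A: On that, the transition state is early in all eleven members.

B: What does C2 carry at that point, group by group?

A: The saturated groups give -0.27 e on C2 at the transition state of the propyl member, -0.27 e on C2 at the transition state of the isobutyl member and -0.27 e on C2 at the transition state of the cyclopropyl member. Among the rings there are -0.26 e on C2 at the transition state of the phenyl member, -0.26 e on C2 at the transition state of the 2-fluorophenyl member and -0.25 e on C2 at the transition state of the 3-chlorophenyl member. The other three rings carry -0.24 e on C2 at the transition state of the 3-pyridyl member, -0.24 e on C2 at the transition state of the pentafluorophenyl member and -0.22 e on C2 at the transition state of the 4-nitrophenyl member. The remaining two groups complete the set with -0.24 e on C2 at the transition state of the trimethylsilyl member and -0.21 e on C2 at the transition state of the cyano member.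

B: Does the charge on C2 at the transition state go with the barrier here?

A: Among the eleven members, in every pair that differs in both, the lower barrier in electronic energy above the reactant at its lowest located minimum at ωB97M-V/def2-TZVP//B3LYP-D3(BJ)/def2-SVP in the gas phase goes with the more negative charge on C2 at the transition state; in ten further pairs the barrier differs though that charge does not.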